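`Fc1cc(F)cc([SiH2:2][CH2:4][C:1]#[N:8])c1`

I begin with the groups on the reacting atoms. Si2 carries two hydrogens and a phenyl ring with two fluorines. Its fourth bond goes to C4, a methylene carbon. C4 holds the cyano group, with C1 triple-bonded to N8. Here is the step as drawn: `Fc1cc(F)cc([SiH2:2][CH2:4][C:1]#[N:8])c1>>Fc1cc(F)cc([SiH2:2][N:8]=[C:1]=[CH2:4])c1`. On the right, Si2 sits on N8 and the methylene end is doubly bonded to C1. I commit to that reading. The Si2-N8 bond forms and the Si2-C4 bond breaks. C4-C1 rises to a double bond. The triple link between C1 and N8 is drawn double on the right.

The step drawn here, read from left to right, is a 1,3 shift of silicon from carbon to nitrogen in alpha-silyl nitriles.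

What should the climb be, from these structures alone? The forecaster reasoned that silicon is a good migrating group. It expected the electron-poor ring to lower the barrier somewhat. The forecaster thought that the silicon must reach the nitrogen while the angle at C1 bends. It expected that bending to keep the barrier up.

And the end of the step? The forecaster argued that the new silicon-nitrogen bond should be stronger than the silicon-carbon bond. It reasoned that the loss of the triple bond should offset that gain. It expected the product to lie above the reactant.

Now I need energies. Unless something else is named, an energy here is an electronic energy at ωB97M-V/def2-TZVP on geometries from B3LYP-D3(BJ)/def2-SVP in the gas phase and a barrier is counted from the reactant at its lowest located minimum. The climb comes out as a 51.3 kcal/mol barrier at ωB97M-V/def2-TZVP//B3LYP-D3(BJ)/def2-SVP in the gas phase, in electronic energy, above the reactant at its lowest located minimum. The blind forecast of 36.0 kcal/mol for the barrier in electronic energy above the reactant at its lowest located minimum at ωB97M-V/def2-TZVP//B3LYP-D3(BJ)/def2-SVP in the gas phase turned out 15.3 kcal/mol too low.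

Where else can I start the count? This step has one molecule, so I take the minimum at the reactant end of the path. From that point I get a 51.3 kcal/mol barrier at ωB97M-V/def2-TZVP//B3LYP-D3(BJ)/def2-SVP in the gas phase, in electronic energy, above the minimum at the reactant end of the path.

Next I keep the structures and vary the method. One set of structures, the saddle point and the minima on both sides as optimised at B3LYP-D3(BJ)/def2-SVP, gives a barrier in electronic energy above the reactant at its lowest located minimum in the gas phase of 54.5 kcal/mol at B3LYP-D3(BJ)/def2-SVP, 53.3 kcal/mol at B3LYP-D3(BJ)/6-31G(d), 49.9 kcal/mol at M06-2X/def2-TZVP, 49.4 kcal/mol at PBE0-D3(BJ)/def2-TZVP and 51.3 kcal/mol at ωB97M-V/def2-TZVP. I go through the shifts one at a time. Going from B3LYP-D3(BJ)/def2-SVP to B3LYP-D3(BJ)/6-31G(d)//B3LYP-D3(BJ)/def2-SVP, in electronic energy in the gas phase, lowers the barrier, counted from the reactant at its lowest located minimum, by 1.2 kcal/mol. Then going from B3LYP-D3(BJ)/def2-SVP to M06-2X/def2-TZVP//B3LYP-D3(BJ)/def2-SVP, in electronic energy in the gas phase, lowers the barrier, counted from the reactant at its lowest located minimum, by 4.6 kcal/mol. In the same way, going from B3LYP-D3(BJ)/def2-SVP to PBE0-D3(BJ)/def2-TZVP//B3LYP-D3(BJ)/def2-SVP, in electronic energy in the gas phase, lowers the barrier, counted from the reactant at its lowest located minimum, by 5.1 kcal/mol.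

I add the continuum models last. Going from the gas phase to a conductor-like polarizable continuum model of acetonitrile at B3LYP-D3(BJ)/def2-SVP, in electronic energy, raises the barrier, counted from the reactant at its lowest located minimum, by 3.1 kcal/mol, and going from the gas phase to the SMD (solvation model based on density) continuum model of acetonitrile at B3LYP-D3(BJ)/def2-SVP, in electronic energy, raises the barrier, counted from the reactant at its lowest located minimum, by 3.1 kcal/mol. Then going from the gas phase to a conductor-like polarizable continuum model of toluene at B3LYP-D3(BJ)/def2-SVP, in electronic energy, raises the barrier, counted from the reactant at its lowest located minimum, by 1.7 kcal/mol, and going from the gas phase to the SMD (solvation model based on density) continuum model of toluene at B3LYP-D3(BJ)/def2-SVP, in electronic energy, raises the barrier, counted from the reactant at its lowest located minimum, by 1.3 kcal/mol.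

Where does the step lead? The path ends at a 9.8 kcal/mol reaction energy at ωB97M-V/def2-TZVP//B3LYP-D3(BJ)/def2-SVP in the gas phase, in electronic energy, between the minima at the two ends of the path. I also note a 9.8 kcal/mol reaction energy at ωB97M-V/def2-TZVP//B3LYP-D3(BJ)/def2-SVP in the gas phase, in electronic energy, between the reactant and the product, each at its lowest located minimum. The calculation adds an 8.4 kcal/mol reaction energy at B3LYP-D3(BJ)/def2-SVP in the gas phase, in electronic energy, between the minima at the two ends of the path. The blind forecast of 4.0 kcal/mol for the reaction energy in electronic energy between the reactant and the product, each at its lowest located minimum at ωB97M-V/def2-TZVP//B3LYP-D3(BJ)/def2-SVP in the gas phase turned out 5.8 kcal/mol too low.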